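The two reactants are `O[C:3](O)=[CH2:4]` and `O=[CH:2][CH3:5]`. In the alkene, C3 carries two hydroxyl groups and is doubly bonded to the methylene carbon C4. In the aldehyde, C2 is the carbonyl carbon, bonded to oxygen, to one hydrogen and to the methyl carbon C5. The product is the single molecule `O=[CH:2][CH2:4][C:3](O)(O)[CH3:5]`. There C4 sits between the formyl carbon C2 and C3, and C3 holds both hydroxyl groups and the methyl group.

Setting reactants and product side by side gives the bookkeeping. C4-C2 forms. C3-C5 forms. C5-C2 breaks. C3-C4 drops to a single bond. The four reacting atoms C2, C4, C3 and C5 make up a ring of four atoms at the transition state, and the methyl group exchanges one carbon neighbour for another within that ring.

What would one expect from the drawings alone? The forecaster reasoned that the two hydroxyl groups push electron density through the double bond toward C4. It reasoned that the carbonyl carbon C2 would be the electrophilic partner for that carbon. The forecaster concluded that C4-C2 should therefore be the further developed of the two new bonds at the saddle point. It reasoned that positive character would then build on C3, and that the hydroxyl groups would stabilise it. In the forecaster's view the methyl carbon would only partly bridge C2 and C3, so C3-C5 was expected to be still long. For the height of the barrier, the forecaster argued that a carbon-carbon single bond would have to break with poor orbital alignment. It reasoned that a methyl group has no lone pair or pi system that could ease the bridging. The forecaster thought that the hydroxyl groups would reduce the cost somewhat, but it expected a very demanding step all the same.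

The geometry of the saddle point comes next. The calculation gives lengths of 2.35 Å for C3-C5 and 1.57 Å for C4-C2 and 1.96 Å for C5-C2 at the transition state. On the bond between the methylene carbon and the carbonyl carbon: the forecast of 1.95 Å for C4-C2 came out 0.38 Å too long. On the bond to the methyl group: the forecast of 2.25 Å for C3-C5 came out 0.10 Å too short, which counts as a hit.

Distances alone leave open how much bonding each contact carries. For what follows, charges are IAO charges and bond orders are Wiberg bond orders in the IAO basis, at B3LYP-D3(BJ)/def2-SVP on the data set's geometries. The calculation gives C4-C2 with a bond order of 0.87 at the transition state and C3-C5 with a bond order of 0.23. The breaking bond appears as C5-C2 with a bond order of 0.54, and the former double bond as C3-C4 with a bond order of 1.05. Expressed as shares of the change between reactants and product, C4-C2 stands at 86% of its change in bond order, and C3-C5 stands at 23% of its change in bond order. For the breaking bond, C5-C2 stands at 47% of its change in bond order. On the comparison of the two new bonds: the blind forecast that C4-C2 would be further along than C3-C5 at the transition state holds: at the transition state, C3-C5 is less advanced than C4-C2. Where does the charge sit in the four-membered ring? The calculation finds C3 with a charge of 0.53 e at the transition state and C5 with a charge of -0.57 e. Averaged over the ring, the three forming and breaking bonds have made 52% of their change in bond order on average, and the transition state is central.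

Only the energies remain. In this paragraph energies are given in electronic energy at B3LYP-D3/TZVP in the gas phase, unless something else is named, and a barrier is counted from the separate reactants, each as the data set optimised it on its own. The energies are the RGD1 data set's own, at B3LYP-D3/TZVP; the set assigned the saddle point to this reaction with a trained classifier and reports no path followed from it at a DFT level; bond orders and charges are ours, at B3LYP-D3(BJ)/def2-SVP on the data set's geometries. The calculation gives a barrier of 48.2 kcal/mol in electronic energy at B3LYP-D3/TZVP in the gas phase (above the separate reactants, each as the data set optimised it on its own). Held against that number, the blind forecast of 52.0 kcal/mol for the barrier in electronic energy at B3LYP-D3/TZVP in the gas phase (above the separate reactants, each as the data set optimised it on its own) came out 3.8 kcal/mol too high. For the two sides of the reaction the calculation gives a reaction energy of -30.6 kcal/mol in electronic energy at B3LYP-D3/TZVP in the gas phase (between the molecules of the two sides, each as the data set optimised it on its own). The back reaction, in which the product gives up the two new carbon-carbon bonds, faces a 78.8 kcal/mol reverse barrier in electronic energy at B3LYP-D3/TZVP in the gas phase (above the product as the data set optimised it on its own). A second calculation, at the more reliable ωB97M-V/def2-TZVP//B3LYP-D3(BJ)/def2-SVP and with each molecule at its lowest located minimum, gives this step a forward barrier of 57.5 kcal/mol.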